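Look at the two reactants as drawn before you think about any energy. One is `[NH:4]=[C:9]([NH2:6])[NH2:8]`: a carbon, C9, that carries three nitrogens, one by a double bond and two as amino groups. The other is `[CH2:5]=[C:3](C)C`: an alkene in which C3 bears two methyl groups and C5 is a plain methylene end.

What can this pair do? Two things are told here. In channel 2, written `N=[C:9]([NH2:6])[NH2:8].C[C:3](C)=[CH2:5]>>N=[C:9]=[NH:6].C[CH:3](C)[CH2:5][NH2:8]`, the amino nitrogen N8 goes to the methylene carbon and a hydrogen goes to the carbon with the methyl groups: C5-N8 forms, C3-H6 forms, N6-H6 breaks and C9-N8 breaks. The reacting atoms make a ring of six at the transition state, and the product side holds two molecules, `N=C=N` and `CC(C)CN`. In channel 1, written `N[C:9](N)=[NH:4].C[C:3](C)=[CH2:5]>>C[C:3]1(C)[NH:4][C:9](N)(N)[CH2:5]1`, the imine nitrogen N4 and C9 add across the alkene: C3-N4 forms and C5-C9 forms. Here the reacting atoms make a ring of four at the transition state, and the product is one molecule, `CC1(C)CC(N)(N)N1`.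

What would you expect from the drawings alone? The forecaster reasoned that joining two double bonds through four centres is electronically disfavoured and would exact a heavy price. It thought that the two partners would offer scant charge stabilisation in return. The forecaster argued that the six-centre transfer is electronically allowed, though it should still be costly since two bonds of the guanidine are cleaved and a cumulated product is released. The forecaster expected that channel 2 would have the lower barrier by a clear gap.

A word on conventions: barriers are counted from the separate reactants, each as the data set optimised it on its own; unless something else is named they are given in electronic energy, in the gas phase, at B3LYP-D3/TZVP. The energies are the RGD1 data set's own, at B3LYP-D3/TZVP; the set assigned each saddle point to its reaction with a trained classifier and reports no path followed from any of them at a DFT level; bond orders and charges are ours, at B3LYP-D3(BJ)/def2-SVP on the data set's geometries. On which channel lies below: the blind forecast that channel 2 would have the lower barrier holds: the barrier in electronic energy at B3LYP-D3/TZVP in the gas phase (above the separate reactants, each as the data set optimised it on its own) on channel 1, 57.2 kcal/mol, is higher than that on channel 2, 54.1 kcal/mol. As for the size of the difference, the blind forecast of 12.0 kcal/mol for the gap by which channel 2 would lie below the other, both barriers taken in electronic energy at B3LYP-D3/TZVP in the gas phase (above the separate reactants, each as the data set optimised it on its own), came out 8.9 kcal/mol too large.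

Now the verdict itself: channel 2 has the lower barrier of the two channels told here, and the barrier in electronic energy at B3LYP-D3/TZVP in the gas phase (above the separate reactants, each as the data set optimised it on its own) of channel 2 lies 3.1 kcal/mol below that of channel 1. And the two product sides? In the calculation, the reaction energy in electronic energy at B3LYP-D3/TZVP in the gas phase (between the molecules of the two sides, each as the data set optimised it on its own) on channel 2, 8.7 kcal/mol, is higher than that on channel 1, 6.1 kcal/mol.

What sets the two saddle points apart? For that you need bond orders, and bond orders are Wiberg bond orders in the IAO basis and charges are IAO charges, at B3LYP-D3(BJ)/def2-SVP on the data set's geometries. Where do the saddle points stand between the two sides? The transition state is central in both channels. In more detail, on average the four forming and breaking bonds stand at 46% of their change in bond order at the transition state of channel 2, and on average the two forming bonds stand at 43% of their change in bond order at the transition state of channel 1.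

How evenly do the bonds share that change? The synchronicity at the transition state of channel 1, 0.31, is smaller than that at the transition state of channel 2, 0.78. Inside the ring of six, one bond stands out: at the transition state of channel 2, C9-N8 is less advanced than C5-N8, and N6-H6 is further along than C9-N8 at the transition state of channel 2. The hydrogen's new bond gives the same reading, for C3-H6 is further along than C9-N8 at the transition state of channel 2. For the ring of four there are only two bonds to set side by side: at the transition state of channel 1, C5-C9 is less advanced than C3-N4.

Last, look at the charges on the two alkene carbons. The ring of four has C5 with a charge of -0.75 e at the transition state of channel 1 and C3 with a charge of 0.18 e. The ring of six has C5 with a charge of -0.12 e at the transition state of channel 2 and C3 with a charge of -0.14 e. A second calculation, at the more reliable ωB97M-V/def2-TZVP//B3LYP-D3(BJ)/def2-SVP and with each molecule at its lowest located minimum, gives barriers of 53.5 kcal/mol in place of 57.2 kcal/mol and 56.9 kcal/mol in place of 54.1 kcal/mol. By those values the one that had 57.2 kcal/mol has the lower barrier, the reverse of the order found above.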